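`C[S@:2](=[O:3])[C:4]1(c2ccccc2)CCC[CH2:9]1`

Sulfur S2 carries a methyl group, the oxygen O3 and the carbon C4; C4 also bears a phenyl group and has the methylene carbon C9 as a ring neighbour, as the step shows: `C[S@:2](=[O:3])[C:4]1(c2ccccc2)CCC[CH2:9]1>>C[S:2][OH:3].c1ccc([C:4]2=[CH:9]CCC2)cc1`. The step drawn here, read from left to right, is a sulfoxide syn elimination. The left side holds one molecule, a methyl sulfoxide attached through its sulfur to a saturated carbocycle of five members, and the drawing gives that sulfur a defined configuration. The right side holds two molecules. One is methanesulfenic acid, a chain of methyl group, sulfur, oxygen and hydrogen. The other is phenylcyclopentene, a five-membered carbocycle with one ring double bond and a phenyl group on one of its alkene carbons. On the product side, H9-O3 is a new bond. H9-C9 breaks, and H9 passes from C9 to O3. C4-S2 breaks, and the sulfur fragment stands apart from the carbocycle. C4-C9 rises to a double bond. The sulfur-oxygen bond between S2 and O3 is drawn double on the left and single on the right. The geometries come from B3LYP-D3(BJ)/def2-SVP and stay the same at both levels; the comparison is of electronic energies in the gas phase; by reaction energy is meant the difference between the separate, relaxed molecules of the two sides. This step's reaction energy reads 9.4 kcal/mol at B3LYP-D3(BJ)/def2-SVP and 13.8 kcal/mol at B3LYP-D3(BJ)/def2-TZVP; the shift is +4.4 kcal/mol. In this class, with 121 steps counted, the median shift is +4.7 kcal/mol, with eight of ten between +2.9 kcal/mol and +6.1 kcal/mol; among those counted, this step lies inside that span. For a further step of this class, add 4.7 kcal/mol to the value at B3LYP-D3(BJ)/def2-SVP, and the result estimates that step's reaction energy at B3LYP-D3(BJ)/def2-TZVP, give or take 1.8 kcal/mol, as far as that span reaches from the median; it is the shift's spread that the margin measures: how near either level comes to the true value is another matter. This step by the rule: 9.4 kcal/mol plus 4.7 kcal/mol comes to 14.1 kcal/mol, against 13.8 kcal/mol at B3LYP-D3(BJ)/def2-TZVP, a gap of 0.3 kcal/mol, inside the margin; if the 4.7 kcal/mol is left out, the gap comes to 4.4 kcal/mol.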